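Student: When someone quotes the barrier for this furan cycloaddition, which number do they mean?

Tutor: Start with the structures. The ring partner is `C=C/C=C/[c:4]1o[cH:9][cH:8][cH:3]1`, a five-membered ring with one oxygen. C4 carries the butadienyl chain, and C9, on the other side of the ring oxygen, carries only hydrogen. The other partner is `O=C[CH:2]=[CH2:6]`. Its C2 bears the aldehyde group, and C6 is the methylene end. C4-C2 forms and C9-C6 forms, giving `C=C/C=C/[C@:4]12O[C@H:9]([CH:8]=[CH:3]1)[CH2:6][C@H:2]2C=O`, in which the oxygen bridges C4 and C9. C4-C3 drops to a single bond, C8-C9 drops to a single bond, C2-C6 drops to a single bond, and C3-C8 rises to a double bond. The reacting atoms close a ring of six at the saddle point, which is exo with the aldehyde s-cis.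

From the structures alone, the forecaster reasoned that the ring would give up its special stabilisation on reacting. It expected the chain on C4 to lose its conjugation with the ring as C4 becomes saturated. It thought that both losses would eat into the gain from turning two pi bonds into two sigma bonds. It also judged the pairing of C4 with C2 to be the poorly matched one (probably a mistake, since this is normally the better match, joining the ring's more nucleophilic end, C9, to the electrophilic C6), and it expected the s-cis form of the aldehyde partner to add a further cost to the climb.

Now a convention is needed: barriers are counted from the separated molecules; unless something else is named they are given in electronic energy, in the gas phase, at ωB97M-V/def2-TZVP//B3LYP-D3(BJ)/def2-SVP. For this saddle point the calculation gives a 17.8 kcal/mol barrier in electronic energy above the separated molecules at ωB97M-V/def2-TZVP//B3LYP-D3(BJ)/def2-SVP in the gas phase. On the climb, the blind forecast of 24.0 kcal/mol for the barrier in electronic energy above the separated molecules at ωB97M-V/def2-TZVP//B3LYP-D3(BJ)/def2-SVP in the gas phase was 6.2 kcal/mol too high. Across the step as a whole it finds a -9.0 kcal/mol reaction energy in electronic energy between the separate, relaxed molecules of the two sides at ωB97M-V/def2-TZVP//B3LYP-D3(BJ)/def2-SVP in the gas phase. The blind forecast of -11.0 kcal/mol for the reaction energy in electronic energy between the separate, relaxed molecules of the two sides at ωB97M-V/def2-TZVP//B3LYP-D3(BJ)/def2-SVP in the gas phase was 2.0 kcal/mol too low, which counts as a hit.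

That same saddle point carries other numbers too: with the saddle point and the minima on both sides kept as optimised at B3LYP-D3(BJ)/def2-SVP, the barrier in electronic energy above the separated molecules in the gas phase comes to 11.3 kcal/mol at B3LYP-D3(BJ)/def2-SVP, 14.0 kcal/mol at M06-2X/6-31G(d), 8.8 kcal/mol at PBE0-D3(BJ)/def2-SVP, 14.9 kcal/mol at ωB97X-D/def2-SVP and 17.8 kcal/mol at ωB97M-V/def2-TZVP. Against the geometry's own level, each change can be stated in turn. In electronic energy in the gas phase, the change from B3LYP-D3(BJ)/def2-SVP to M06-2X/6-31G(d)//B3LYP-D3(BJ)/def2-SVP raises the barrier, counted from the separated molecules, by 2.7 kcal/mol. In electronic energy in the gas phase, the change from B3LYP-D3(BJ)/def2-SVP to PBE0-D3(BJ)/def2-SVP//B3LYP-D3(BJ)/def2-SVP lowers the barrier, counted from the separated molecules, by 2.5 kcal/mol. In electronic energy in the gas phase, the change from B3LYP-D3(BJ)/def2-SVP to ωB97X-D/def2-SVP//B3LYP-D3(BJ)/def2-SVP raises the barrier, counted from the separated molecules, by 3.6 kcal/mol.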